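What happens along the path of `C[C:6]1=[CH:3][C:9](=O)[C@:2]1(C)C1CC1>>C/[C:6]([CH:3]=[C:9]=O)=[C:2](\C)C1CC1`, and how high is the climb?

Good question. Let us begin with what the drawing itself shows. The left-hand structure holds a four-membered ring. Its atoms are C2, C6, C3 and C9. Besides its two ring bonds, C2 carries a methyl group and a cyclopropyl group. Its neighbour C6 carries a methyl group, C3 carries one hydrogen, and C9 carries the carbonyl oxygen. In the right-hand structure an open chain stands in place of the four-membered ring. Each of those groups stays on its carbon, and the cyclopropyl ring stays closed.

Now count the bonds. C9-C2 breaks, and no new bond forms. C6-C2 rises to a double bond, C3-C6 drops to a single bond, and C9-C3 rises to a double bond. So C9 ends up with double bonds to C3 and to the oxygen.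

As drawn, from left to right, this step is an electrocyclic ring opening of a cyclobutenone to a vinylketene.

Before any numbers, let us hear the forecaster's reasoning. The forecaster reasoned that a single molecule with nothing added or removed would pass one transition state and meet no intermediate. It concluded that the path would run in one stage. The forecaster argued that the four-membered ring would push the opening forward. It reasoned that the twist of the two groups on C2 would work against that push. The forecaster pictured the methyl group on C2 turning outward and the cyclopropyl group turning inward toward the ketene arm. It thought that this inward turn would cost energy because a cyclopropyl group should prefer to turn outward. The forecaster judged that the alkyl groups on C2 and C6 would weaken the breaking bond somewhat. From these opposing effects the forecaster inferred a value for the barrier. The forecaster assumed that the breaking bond would have to stretch for the twist to develop. It thought that the geometry at the top would still differ from that of the product. It concluded that the transition state would be central.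

Now let us walk the path from the reactant end. Two conventions come with the numbers. Unless something else is named, an energy here is an electronic energy at B3LYP-D3(BJ)/def2-SVP in the gas phase, and a barrier is counted from the minimum at the reactant end of the path. Charges are IAO charges and bond orders are Wiberg bond orders in the IAO basis.

The bond to watch is C9-C2. Its two atoms are the place to look: 26% into the stretch of the path in which the bonds change, the electronic energy at B3LYP-D3(BJ)/def2-SVP in the gas phase stands at 20.2 kcal/mol above the minimum at the reactant end of the path; C9-C2 is 1.82 Å long (bond order 0.72).

Where is the top of the pass? The transition state lies at 55% of the stretch of the path in which the bonds change. And how high does it stand? The calculation finds a barrier of 27.9 kcal/mol in electronic energy above the minimum at the reactant end of the path at B3LYP-D3(BJ)/def2-SVP in the gas phase. Beside it stands a barrier of 31.4 kcal/mol in electronic energy above the minimum at the reactant end of the path at ωB97M-V/def2-TZVP//B3LYP-D3(BJ)/def2-SVP in the gas phase. On the height of the pass, the blind forecast of 31.0 kcal/mol for the barrier in electronic energy above the minimum at the reactant end of the path at B3LYP-D3(BJ)/def2-SVP in the gas phase lies 3.1 kcal/mol over the calculated value.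

Back to the breaking bond: C9-C2 is half changed at 49% of the stretch of the path in which the bonds change. Next, the place of the saddle point: the blind forecast that the transition state would be central holds: judged by how far the bond changes have come, the transition state is central. The forecast that the path would run in one stage holds: along the path the bonds change in one stage.

On the other side of the saddle point, the place to look is again C9-C2. 96% into the stretch of the path in which the bonds change, the electronic energy at B3LYP-D3(BJ)/def2-SVP in the gas phase stands at 19.7 kcal/mol above the minimum at the reactant end of the path; C9-C2 is 2.51 Å long (bond order 0.11). At 96% of that stretch the path is not yet at its end: the energy there lies 19.1 kcal/mol above the minimum at the product end of the path. The calculation gives a reaction energy in electronic energy between the minima at the two ends of the path at B3LYP-D3(BJ)/def2-SVP in the gas phase that comes to 0.6 kcal/mol.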